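`CCC[C:4]#[N+:1][S-:7].N#CC[CH:6]=[CH2:2]>>CCC[C:4]1=[N:1][S:7][CH2:2][C@H:6]1CC#N`

`Clc1ccc([C:4]#[N+:1][S-:7])cc1.N#CC[CH:6]=[CH2:2]>>N#CC[C@H:6]1[C:4](c2ccc(Cl)cc2)=[N:1][S:7][CH2:2]1`

Each of the two reactions drawn here, read from left to right, is a 1,3-dipolar cycloaddition of a nitrile sulfide to an alkene.

The propyl member and the 4-chlorophenyl member share their alkene and the three reacting atoms of their nitrile sulfide. The alkene has a terminal methylene carbon, C2, double-bonded to C6, and C6 carries a cyanomethyl group. The nitrile sulfide is a chain of C4, N1 and S7: C4 is triply bonded to N1, which bears a formal positive charge, and N1 is singly bonded to S7, which bears a formal negative charge.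

Two bonds form in each member: C4-C6 forms, joining the nitrile carbon to the substituted alkene carbon, and S7-C2 forms, joining the sulfur to the methylene end. No bond is drawn as breaking. C6-C2 drops to a single bond, and C4-N1, triple in the nitrile sulfide, is drawn double in the product.

The one group that is changed stands on C4, an atom that gains a bond: a propyl group in the propyl member, and in the 4-chlorophenyl member a benzene ring bonded to C4 through the carbon para to its chlorine.

Each product is a neutral five-membered ring of three carbons, one nitrogen and one sulfur. In this ring, S7 stays bonded to N1, and C6 is a stereocentre that holds the cyanomethyl group, its cyano group unchanged.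

The two barriers have the same kind of zero: the separated molecules; gaps of 1.0 kcal/mol or less are left uncalled; the barriers are given at B3LYP-D3(BJ)/def2-SVP, in the gas phase, all of them; one set of geometries, from B3LYP-D3(BJ)/def2-SVP, serves both kinds of energy, and the harmonic frequencies come from there too; 298.15 K and 1 atm, ideal gas, are the conditions of the free energies; the free energy, unlike the electronic energy, counts that two separate molecules give up free motion to reach one saddle point.

The propyl member's barrier stands at 3.8 kcal/mol and the 4-chlorophenyl member's at 4.9 kcal/mol in electronic energy: the propyl member has the lower barrier, by 1.1 kcal/mol.

In free energy the barrier is 17.7 kcal/mol for the propyl member and 18.0 kcal/mol for the 4-chlorophenyl member; with 0.3 kcal/mol between the two, the barriers are too close to call.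

The change from electronic energy to free energy moves the propyl member's barrier by +13.9 kcal/mol and the 4-chlorophenyl member's by +13.1 kcal/mol: the gap (the 4-chlorophenyl member's barrier less the propyl member's) goes from +1.1 kcal/mol to +0.3 kcal/mol and so moves by 0.8 kcal/mol.

Across 522 counted pairs of 364 reactions in this class, barriers move by 13.0 kcal/mol in the median, gaps by 0.5 kcal/mol, each taken without its sign; in eight of ten pairs the gap moves by 1.0 kcal/mol at most; the order that is called in electronic energy, in 284 pairs, stands in free energy in 229, is turned round in 1 and is too close to call in 54; the count takes in this pair too.

Turning to a further pair of the class, take the gap in electronic energy as the estimate of the gap in free energy, usually to within 1.0 kcal/mol; the barriers themselves move at least twice as far: 13.0 kcal/mol in the median against 0.5 kcal/mol; what is counted is what the change of the kind of energy does to a pair's gap, not the error of the harmonic treatment.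

This pair's gap moves by 0.8 kcal/mol, within the allowance of 1.0 kcal/mol; and the order that is called in electronic energy cannot be called in free energy.

How often such an estimate holds was counted on some computed cases of the class; for further cases it may hold less often.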